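`c1cc(cc[c:5]1[NH:8][C:6](=[O:1])[C:2]([C@@H:7](C(C(OC)=O)=O)c1nc2c(cc(cc2)[N+](=O)[O-])nc1O)=[O:4])C(N)=O`

The part that moves is C6-N8, the bond between the amide carbonyl carbon and its nitrogen.

`c1cc(cc[c:5]1[NH:8][C:6](=[O:1])[C:2]([C@@H:7](C(C(OC)=O)=O)c1nc2c(cc(cc2)[N+](=O)[O-])nc1O)=[O:4])C(N)=O`

The step is a turn about the carbon-nitrogen bond in an N-aryl amide. Here C6 carries O1 and is bonded to the ketone carbon C2, whose oxygen is O4, while N8 carries H8 and the aryl carbon C5 of a ring with a carboxamide group para to it. Coordinates and energies come from a neural network potential, OrbMol v2.

The forecaster was given the drawing, the kind of step, a note on the starting form and no number, and it read the start as the usual trans secondary amide, with H8 pointing toward O4 in a weak contact. It reasoned that the end form, with H8 beside O1 and the aryl ring pushed toward the ketone at C2, lost that contact, added crowding and placed the carbonyl and ring dipoles less favourably, and it therefore put the end uphill by more than a plain aryl amide. For the barrier it looked mainly to the broken overlap between the nitrogen lone pair and the carbonyl. The ring, with its electron-poor para carboxamide, competed for that lone pair and weakened the partial double bond, which brought the barrier down, while the adjacent ketone made C6 more electron-hungry and partly offset this. Loss of the hydrogen contact added a little, and at the saddle the lone pair could conjugate more fully with the ring, giving some relief. It also judged that the axis lost its double-bond character at the saddle and stretched.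

The calculation then traced the path. The side of O1 is held by C5 at the outset and by H8 at the finish. The torsion angle O1-C6-N8-H8 passes from about 180° through 110° at the top to about 5°. The torsion angle O1-C6-N8-C5 reads -120° at the top, against about -5° at the outset and about -170° at the finish. At the top C5 and H8 straddle the carbonyl plane and lean away from O1. N8-C5 turns as well on the way. C6-N8 is 1.34 Å at the outset, 1.42 Å at the top and 1.35 Å at the finish. On the axis at the saddle point the forecaster gave 1.43 Å, which is 0.01 Å too long. The angle sum at N8 is 360° at the outset, about 340° at the top and 360° at the finish. At the top the contact H8···O4 is 2.9 Å; it is 2.2 Å at the outset and 3.9 Å at the finish. C6-C2 is 1.54 Å at the outset, 1.55 Å at the top and 1.54 Å at the finish. The departure from flat about C2-C6 is about 0° at the outset, about 10° at the top and about 10° at the finish.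

Counting starts at the first minimum, with gas-phase electronic energy. The computation returns a climb of 22.6 kcal/mol to the saddle point. One initial conformer underlies the barrier. The guess for the barrier, 16.0 kcal/mol, came out 6.6 kcal/mol too low. The end lies 6.7 kcal/mol above the start. For the end minus the start the guess stood at 5.0 kcal/mol, 1.7 kcal/mol too low. OrbMol v2 imitates ωB97M-V/def2-TZVPD. The finish then faces a return barrier of 15.9 kcal/mol. Just one of the two paths over the top was calculated.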